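How high is the barrier for the step `COC(=O)[c:6]1o[cH:1][cH:3][cH:5]1.N#Cc1cccc([CH:9]=[O:8])c1>>COC(=O)[C@:6]12O[C@H:1]([CH:3]=[CH:5]1)[O:8][C@H:9]2c1cccc(C#N)c1`, and what does its transition state look like?

On seeing the two molecules, the forecaster reasoned that the five-membered ring would be a reluctant reaction partner, and that the aldehyde would be a weak one.

As drawn, from left to right, this step is a hetero-Diels-Alder reaction of a diene with a heterodienophile.

Partner A is `COC(=O)[c:6]1[cH:5][cH:3][cH:1]o1`, which bears C1, C3, C5 and C6, and partner B is `N#Cc1cccc([CH:9]=[O:8])c1`, which bears O8 and C9.

Take it slowly and read the drawing with me. In partner A, the ring oxygen stands between C1 and C6, and C6 carries the ester group. C1 and C6 are also joined through C3 and C5. In partner B, C9 and O8 make up the aldehyde group, and the aryl ring carries the cyano group. Two bonds form, C6-C9 and C1-O8, so the ring oxygen ends up bridging C1 and C6. C5-C3 rises to a double bond, while C6-C5, C3-C1 and C9-O8 each drop to a single bond. On this exo path, the reacting atoms form a ring of six atoms.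

With that drawing in mind, the forecaster reasoned that the ester group on C6 would make the ring less nucleophilic. It reasoned that the cyano group would make C9 more electrophilic. The forecaster judged that these two effects would partly offset, and that they would leave the reluctance of the ring in place. The forecaster pictured the ring attacking C9 with negative charge developing on O8, so that C6-C9 would form ahead of C1-O8. It expected C6-C9 to be the shorter of the two at the transition state, with C1-O8 trailing noticeably. The forecaster assumed a small release of energy overall, and it reasoned that the transition state should be central.

Now for the calculation, and first its setting. The setting, unless another is named: electronic energy, ωB97X-D/def2-TZVP//B3LYP-D3(BJ)/def2-SVP, the gas phase, with a barrier measured from the separated molecules.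

Split by partner, the 33.4 kcal/mol of electronic energy to distort partner A, the 17.4 kcal/mol of electronic energy to distort partner B and the electronic interaction energy of -28.4 kcal/mol between them add up to the barrier of 22.4 kcal/mol in electronic energy above the separated molecules at B3LYP-D3(BJ)/def2-SVP in the gas phase. Of those two costs, the electronic distortion energy of partner A at B3LYP-D3(BJ)/def2-SVP in the gas phase, 33.4 kcal/mol, is larger than that of partner B, 17.4 kcal/mol. For the orbitals of the pair, the gap from the HOMO of partner A to the LUMO of partner B at B3LYP-D3(BJ)/def2-SVP, 4.2 eV, is smaller than the gap from the HOMO of partner B to the LUMO of partner A at B3LYP-D3(BJ)/def2-SVP, 6.4 eV.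

The climb itself comes out as a barrier of 26.7 kcal/mol at ωB97X-D/def2-TZVP//B3LYP-D3(BJ)/def2-SVP in the gas phase, in electronic energy, above the separated molecules. The blind forecast of 27.0 kcal/mol for the barrier in electronic energy above the separated molecules at ωB97X-D/def2-TZVP//B3LYP-D3(BJ)/def2-SVP in the gas phase came out 0.3 kcal/mol too high, which counts as a hit.

For the step as a whole, the calculation has a reaction energy of 9.3 kcal/mol at ωB97X-D/def2-TZVP//B3LYP-D3(BJ)/def2-SVP in the gas phase, in electronic energy, between the separate, relaxed molecules of the two sides. At this level the step is uphill, so the guess of a small release of energy does not hold.

Now the geometry of the saddle point, which has a single imaginary frequency of 582i cm-1. The new carbon-carbon bond stands at a C6-C9 distance of 1.99 Å at the transition state. The forecast of 2.08 Å for C6-C9 came out 0.09 Å too long, which counts as a hit.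

On the oxygen side, the optimised structure has a C1-O8 distance of 1.79 Å. The forecast of 2.30 Å for C1-O8 came out 0.51 Å too long. The guess that C6-C9 would be the shorter of the two, with C1-O8 trailing, does not hold.

How far have the bonds come? Bond orders are Wiberg bond orders in the IAO basis, at B3LYP-D3(BJ)/def2-SVP. The bond order of C6-C9 at the transition state, 0.51, and that of C1-O8, 0.52, are about the same, and the two forming bonds have made 58% of their change in bond order on average at the transition state. The bonds of the old ring stand at C5-C3 with a bond order of 1.68, C6-C5 with a bond order of 1.15 and C3-C1 with a bond order of 1.16. The old carbonyl has C9-O8 with a bond order of 1.28. The saddle point carries a synchronicity of 0.99 at the transition state. The path has a single stage, and along the path C6-C9 and C1-O8 change together.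

Finally, the place of the saddle point on the path. The blind forecast that the transition state would be central holds: the saddle point is central.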